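`C/[CH:2]=[CH:7]\CC#N.C[C:10](=[O:3])[O:6][OH:1]>>C[C@@H:2]1[C@H:7](CC#N)[O:1]1.C[C:10]([OH:3])=[O:6]`

`C[Si](C)(C)/[CH:7]=[CH:2]\C.C[C:10](=[O:3])[O:6][OH:1]>>C[Si](C)(C)[C@H:7]1[C@@H:2](C)[O:1]1.C[C:10]([OH:3])=[O:6]`

The two reactions shown share their class: either one, taken from left to right as drawn, is an epoxidation of an alkene by a peracid (the Prilezhaev reaction).

The single change between the two structures is the group on C7: a cyanomethyl group in the cyanomethyl member and a trimethylsilyl group in the trimethylsilyl member. The left-hand side of each reaction holds two molecules. One is an alkene whose double bond joins C2 and C7. The other is the peracid, in which O6 links C10 to O1, H1 is bonded to O1 and O3 is doubly bonded to C10. The right-hand side also holds two molecules, an epoxide and acetic acid. The epoxide contains a three-membered ring of two carbons and one oxygen. The bonds C2-O1 and C7-O1 form and close this ring, and the bond H1-O3 forms in the acid. The bonds O1-H1 and O1-O6 are lost. C2-C7 drops to a single bond, C10-O3 drops to a single bond, and O6-C10 rises to a double bond. On both sides, the varied group stands directly on C7, an atom whose bonds change. A silicon atom is bonded to C7 in the trimethylsilyl member. A methylene carbon is bonded to C7 in the cyanomethyl member, and it bears the cyano group.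

Reaction energies are ranked with their signs, the more negative being the lower, and not ranked at 1.0 kcal/mol or less apart; reactants and products keep the structures optimised at B3LYP-D3(BJ)/def2-SVP, at whichever level their energy is computed; one definition serves both members: right-hand side less left-hand side, taken between the separate, relaxed molecules of the two sides; the four reaction energies are electronic energies, computed for the gas phase.

At B3LYP-D3(BJ)/def2-SVP, -50.1 kcal/mol is computed as the reaction energy of the cyanomethyl member, -46.4 kcal/mol as that of the trimethylsilyl member: the cyanomethyl member is lower in reaction energy by 3.7 kcal/mol.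

The cyanomethyl member's reaction energy at ωB97M-V/def2-TZVP amounts to -52.0 kcal/mol, the trimethylsilyl member's to -48.2 kcal/mol: a difference of 3.8 kcal/mol, and the cyanomethyl member lies lower.

Run the trimethylsilyl member's reaction forwards and the cyanomethyl member's backwards, on paper: the energy of that exchange is the trimethylsilyl member's reaction energy less the cyanomethyl member's.

As the level changes, the cyanomethyl member's reaction energy shifts by -1.9 kcal/mol, the trimethylsilyl member's by -1.8 kcal/mol; the difference reads +3.7 kcal/mol at B3LYP-D3(BJ)/def2-SVP and +3.8 kcal/mol at ωB97M-V/def2-TZVP and so changes by 0.1 kcal/mol.

From 492 reactions of this class 756 pairs were formed and counted: a pair's difference changes by a median of 0.2 kcal/mol, against 1.8 kcal/mol for a reaction energy alone, both as sizes; in eight pairs out of ten the change is 0.5 kcal/mol or less; of 418 pairs with a lower member at B3LYP-D3(BJ)/def2-SVP, that member is still the lower at ωB97M-V/def2-TZVP in 390, the other one in none, and the call is too close in 28; the pairs counted for the class include this pair.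

Given a further pair from this class, estimate the difference at ωB97M-V/def2-TZVP by the one at B3LYP-D3(BJ)/def2-SVP; eight times out of ten the two lie within 0.5 kcal/mol; the lower member stays the lower in 390 of 418 pairs that can be ranked; for a single reaction energy the median shift is 1.8 kcal/mol: at least twice a difference's 0.2 kcal/mol; the accuracy of either level is not what these counts test.

Carried over unchanged, this pair's difference would be off by 0.1 kcal/mol, within the 0.5 kcal/mol allowed; the cyanomethyl member stays the lower member, at B3LYP-D3(BJ)/def2-SVP and at ωB97M-V/def2-TZVP.

How often such an estimate holds was counted on some computed cases of the class; for further cases it may hold less often.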